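Student: What happens to the atoms in this step, and what am I to make of its barrier?

Tutor: Take the reaction as drawn: `CC(N)[NH:2][C:1](=O)O.C=[CH:4]C>>C=[C:4](C)[C:1](=O)O.CC(N)[NH2:2]`. In this step a carbon-carbon bond forms, a hydrogen-nitrogen bond forms, a carbon-hydrogen bond breaks and a carbon-nitrogen bond breaks; the steps of its class, steps that start from two molecules, taken from a public data set and computed anew, all share this pattern of bonds between the same elements. For the class it counts which bonds change and which of them share an atom, nothing else in the molecules; no member has more than 10 non-hydrogen atoms.

Start with what sits on the reacting atoms. The left-hand molecule is a carbamic acid. C1 is its carbonyl carbon, and it bears a doubly bonded oxygen, a hydroxyl group and N2. N2 bears one hydrogen and, besides C1, a carbon that carries a hydrogen, a methyl group and an amino group. The partner is propene. C4 is its middle carbon, and it bears a methylene end through the double bond, a methyl group and the hydrogen H4. Neither molecule as drawn holds a ring or a formal charge.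

Now the bonds. N2-C1 breaks, and the acid group is parted from its nitrogen. H4-C4 breaks as well. C1-C4 forms, and N2-H4 forms. At the saddle point the reacting atoms form a ring of four atoms, with C1 joined to N2, N2 to H4, H4 to C4 and C4 to C1.

One product is methacrylic acid, in which C4 bears the acid group where H4 stood. The other is a diamine, in which N2 is an amino nitrogen bearing the former H4 where C1 stood, on a carbon with a second amino group and a methyl group.

The two barriers are taken from the separated molecules; one level serves throughout, B3LYP-D3(BJ)/def2-SVP, for geometries and harmonic frequencies too; free energies are for ideal gases at 1 atm each, 298.15 K; in this class two molecules meet at the saddle point. A Gibbs free energy of activation adds to the electronic barrier the changes in zero-point energy, thermal enthalpy and, times minus the temperature, entropy. This step's barrier goes from 75.8 kcal/mol in electronic energy to 84.8 kcal/mol in free energy: by +9.0 kcal/mol. By itself the entropy term is +11.8 kcal/mol: two molecules that moved freely are one unit at the saddle point, and that motion is now vibration. 130 steps of the class are counted: their median correction is +9.7 kcal/mol, and four of five run from +8.3 kcal/mol to +11.2 kcal/mol; this step's correction lies inside that range. A margin of 1.5 kcal/mol around the electronic barrier plus 9.7 kcal/mol took in at least four in five of these steps: keep it for a further step. 75.8 kcal/mol plus 9.7 kcal/mol makes 85.5 kcal/mol; computed: 84.8 kcal/mol; the gap, 0.7 kcal/mol, lies inside the margin.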